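Start with what you can read off the drawing, the groups on and next to the reacting atoms: `COC(=O)[C:7]#[N+:2][N-:5]C.N#C[C:4](C#N)=[CH2:9]>>COC(=O)[C:7]1=[N:2][N:5](C)[C:4](C#N)(C#N)[CH2:9]1`. As drawn, from left to right, this step is a 1,3-dipolar cycloaddition of a nitrile imine to an alkene.

Take the left-hand molecule, `C[N-:5][N+:2]#[C:7]C(=O)OC`. What does it carry at its two ends? C7 bears a methyl ester group, attached through the carbonyl carbon of the ester, and N5 bears a methyl group. Between them stands N2, triply bonded to C7 and singly bonded to N5. Where do the formal charges sit? The plus stands on N2 and the minus on N5.

Now the partner, `[CH2:9]=[C:4](C#N)C#N`. Its double bond joins C4 and C9. C4 carries two cyano groups, and C9 is a methylene end with two hydrogens. One end of this double bond therefore holds both substituents, and the other holds none.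

Which atom meets which? As drawn, the methylene carbon C9 joins the ester-bearing C7, and the cyano-bearing C4 joins the methylated N5. Two bonds form: C7-C9 and N5-C4. What becomes of the multiple bonds? C9-C4 drops to a single bond, and C7-N2 goes from a triple bond to a double bond.

And what is new in the product, `COC(=O)[C:7]1=[N:2][N:5](C)[C:4](C#N)(C#N)[CH2:9]1`? It has a five-membered ring and carries no formal charges. C4 now bears N5 and C9 beside its two cyano groups, and the ester group on C7 stands next to the double bond to N2.

On geometries from B3LYP-D3(BJ)/def2-SVP throughout: electronic energies in the gas phase, with barriers from the complex of the two partners. At B3LYP-D3(BJ)/def2-SVP the saddle point lies 8.0 kcal/mol below the separated molecules and above the complex to which they first bind, 9.3 kcal/mol below them: the barriers here count from that complex. One caution: in a basis of this size each partner borrows the other's basis functions once the two are close, which lowers the complex and the transition state by a few kcal/mol against the separated molecules (basis-set superposition). This step's barrier is 1.3 kcal/mol at B3LYP-D3(BJ)/def2-SVP and 2.4 kcal/mol at B3LYP-D3(BJ)/def2-TZVP: it moves by +1.1 kcal/mol. Among the 285 steps of its class computed alike the median move is +0.7 kcal/mol; between +0.1 kcal/mol and +1.5 kcal/mol lie eight of ten: this step lies inside that span. In eight of ten or more of these steps the class's median, added to the barrier at B3LYP-D3(BJ)/def2-SVP, gave the barrier at B3LYP-D3(BJ)/def2-TZVP to within 0.8 kcal/mol: on a next step of the class computed alike allow for that much. On this step itself 1.3 kcal/mol with the median added gives 2.0 kcal/mol, 0.4 kcal/mol from the 2.4 kcal/mol at B3LYP-D3(BJ)/def2-TZVP: within that allowance; without the median added the miss is 1.1 kcal/mol; this step is itself among the 285 steps counted.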